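In the reactant `[H]/N=C/[NH:5][C:9](NC)=[O:7]` the nitrogen N5 carries the hydrogen H5 and stands between two carbons: on one side the carbon of the imine group, on the other the carbonyl carbon C9. C9 in turn bears the oxygen O7 and a methylamino group. N5 and O7 are thus both attached to C9, and H5 is separated from O7 by N5 and C9 alone. The product `CN[C+:9]([OH:7])[N-:5][CH+][NH-]` has the former H5 on O7. Two bonds to hydrogen are at stake: N5-H5 breaks and O7-H5 forms. The reacting atoms N5, C9, O7 and H5 make up a ring of four atoms at the transition state.

What would one expect from these structures alone? The forecaster reasoned that donor and acceptor hang on the same carbon, so that the hydrogen would have to travel a bent route through the four-membered ring. It reasoned that the lone pair on oxygen would be poorly directed toward the departing hydrogen, so that the shift should be costly. The two nitrogen substituents were expected to push electron density into the carbonyl group, and the forecaster thought that their effects on the oxygen and on the proton of N5 would largely cancel. The forecaster argued that the extra nitrogen would stabilise the character developing at C9, so that the barrier should lie a little below that of an unsubstituted amide. With the hydrogen pictured about equidistant between its two partners, the transition state was expected to be central. In a ring of this size the two bonds were expected to change in concert, and the path was expected to be a single event with one barrier.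

Two conventions are needed for following the path: what follows is electronic energy at B3LYP-D3(BJ)/def2-SVP in the gas phase wherever nothing else is named, with each barrier counted from the minimum at the reactant end of the path, and by bond order is meant the Wiberg bond order in the IAO basis.

The place to look at is the top of the profile, where H5 stands between N5 and O7: at 48% of the stretch of the path in which the bonds change the electronic energy at B3LYP-D3(BJ)/def2-SVP in the gas phase is 44.4 kcal/mol above the minimum at the reactant end of the path, with O7-H5 at 1.29 Å (bond order 0.39), N5-H5 at 1.36 Å (0.43). On the location of this point, the blind forecast that the transition state would be central holds: judged by how far the bond changes have come, the transition state is central. On the sequence of the two bonds to hydrogen, the forecast that the two bonds would change together along the path holds: along the path N5-H5 and O7-H5 change together.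

The height of the climb is what the four-membered ring was supposed to decide. The calculation gives a barrier of 44.4 kcal/mol in electronic energy above the minimum at the reactant end of the path at B3LYP-D3(BJ)/def2-SVP in the gas phase. A single-point evaluation on the same geometries gives a barrier of 45.1 kcal/mol in electronic energy above the minimum at the reactant end of the path at ωB97M-V/def2-TZVP//B3LYP-D3(BJ)/def2-SVP in the gas phase. Against the path's own value, the blind forecast of 42.0 kcal/mol for the barrier in electronic energy above the minimum at the reactant end of the path at B3LYP-D3(BJ)/def2-SVP in the gas phase came out 2.4 kcal/mol too low.

Beyond the top, the matter of interest is where H5 ends up with respect to O7 and N5, and what energy the molecule has there. Near the product end, at 99% of the stretch of the path in which the bonds change the electronic energy at B3LYP-D3(BJ)/def2-SVP in the gas phase is 25.7 kcal/mol above the minimum at the reactant end of the path, with O7-H5 at 0.98 Å (bond order 0.77), N5-H5 at 1.91 Å (0.06). As for the course of the path between its two ends, the blind forecast that the path would run in one stage holds: along the path the bonds change in one stage.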